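Groups first. In `C[N-:4][N+:1]#[C:9]C(F)(F)F` a methyl group sits on N4, the nitrogen with the formal negative charge, and N1 next to it carries the formal positive charge. N1 is tied by a triple bond to C9, and C9 bears the trifluoromethyl group. In `COC[C:5]#[N:7]` C5 bears a methoxymethyl group and is tied by a triple bond to N7, and N7 carries no substituent.

The step as drawn is `C[N-:4][N+:1]#[C:9]C(F)(F)F.COC[C:5]#[N:7]>>COC[c:5]1[n:4](C)[n:1][c:9](C(F)(F)F)[n:7]1`.

The step drawn here, read from left to right, is a 1,3-dipolar cycloaddition of a nitrile imine to a nitrile.

Reading the labels across, C9-N7 forms and N4-C5 forms: two new bonds. The methyl group stays on N4, the trifluoromethyl group on C9 and the methoxymethyl group on C5. In `COC[c:5]1[n:7][c:9](C(F)(F)F)[n:1][n:4]1C` the atoms C5, N4, N1, C9 and N7 make a five-membered ring: N4 is bonded to N1 and C5, N1 to C9, C9 to N7, and N7 to C5. Each reactant supplies a stretch of that ring, N4, N1 and C9 from one and C5 and N7 from the other. C9-N1 and N7-C5 are drawn as triple bonds on the left and stand inside the ring on the right.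

Conventions, noted once: what follows is electronic energy at B3LYP-D3(BJ)/def2-SVP in the gas phase wherever nothing else is named, with each barrier counted from the complex of the two partners. Also, charges are IAO charges and bond orders are Wiberg bond orders in the IAO basis.

Now along the path, from the reactant end. The atoms to watch are C9 with N7 and N4 with C5. At 4% of the stretch of the path in which the bonds change the electronic energy at B3LYP-D3(BJ)/def2-SVP in the gas phase is 8.7 kcal/mol above the complex of the two partners, with C9-N7 at 2.44 Å (bond order 0.08), N4-C5 at 2.53 Å (0.07).

Where does the transition state lie? The transition state lies at 27% of the stretch of the path in which the bonds change. How high does it stand? For the climb the calculation finds a barrier of 11.4 kcal/mol in electronic energy above the complex of the two partners at B3LYP-D3(BJ)/def2-SVP in the gas phase, and next to that stands a barrier of 13.0 kcal/mol in electronic energy above the complex of the two partners at ωB97M-V/def2-TZVP//B3LYP-D3(BJ)/def2-SVP in the gas phase. How far have the bond changes come there? Judged by how far the bond changes have come at the transition state, 16% on average (under 40% early, over 60% late), the transition state is early; the per cent of the stretch says where it lies on the way, which is another measure. Along the path the bonds change in one stage.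

Back to the pairs C9-N7 and N4-C5, now on the other side of the barrier. At 99% of the stretch of the path in which the bonds change the electronic energy at B3LYP-D3(BJ)/def2-SVP in the gas phase is 63.4 kcal/mol below the complex of the two partners, with C9-N7 at 1.38 Å (bond order 1.26), N4-C5 at 1.46 Å (1.18). The point at 99% of that stretch is not the path's end: its energy stands 18.0 kcal/mol above the minimum at the product end of the path. The whole step has a -81.4 kcal/mol reaction energy in electronic energy between the minima at the two ends of the path at B3LYP-D3(BJ)/def2-SVP in the gas phase.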